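`Clc1ccccc1[N:8]=[N+:3]=[N-:9].C[C:4]#[C:5]c1ccoc1`

Two bonds have to be made, N8-C5 and N9-C4, and you can read both off the reaction as drawn: `Clc1ccccc1[N:8]=[N+:3]=[N-:9].C[C:4]#[C:5]c1ccoc1>>C[c:4]1[n:9][n:3][n:8](-c2ccccc2Cl)[c:5]1-c1ccoc1`. Take the left side, where nothing yet links N8 or N9 to C4 or C5. Here is the azide, `[N-:9]=[N+:3]=[N:8]c1ccccc1Cl`. Its three nitrogens form a chain: N8 is joined to N3, and N3 to N9, with a positive formal charge on N3 and a negative one on N9. N8 also carries the benzene ring, and the chlorine sits on the ring carbon next to the one that bears N8. Now the alkyne, `C[C:4]#[C:5]c1ccoc1`. C4 and C5 are joined by the triple bond; C4 bears the methyl group, and C5 bears the ring with the oxygen atom. Turn to the right side. The product, `C[c:4]1[n:9][n:3][n:8](-c2ccccc2Cl)[c:5]1-c1ccoc1`, has N8, N3, N9, C4 and C5 in one ring, with the benzene ring still on N8, the methyl group on C4 and the oxygen ring on C5. The formal charges on N3 and N9 are gone. Keep those labels in mind for the walk along the path.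

As drawn, from left to right, this step is a 1,3-dipolar cycloaddition of an azide to an alkyne.

Let us fix our terms for that walk: here the level is B3LYP-D3(BJ)/def2-SVP in the gas phase, energies are told in electronic energy and a barrier is measured from the complex of the two partners, save where something else is named. One more term for you: by bond order is meant the Wiberg bond order in the IAO basis, by charge the IAO charge. Along the path the bonds change in one stage.

Where does the transition state lie on this path? The transition state is reached at 27% of the stretch of the path in which the bonds change. Take the bond orders next: the two forming bonds have made 22% of their change in bond order at the transition state, on average: by that measure (under 40% early, over 60% late) it is early; where it lies on the way, in per cent of the stretch, is another measure. And what do N8-C5 and N9-C4 look like at the transition state? The point at 27% of the stretch of the path in which the bonds change has an electronic energy at B3LYP-D3(BJ)/def2-SVP in the gas phase of 23.5 kcal/mol above the complex of the two partners, with 2.30 Å for N8-C5 (bond order 0.21), 2.07 Å for N9-C4 (0.35). How high is the climb to that point? The calculation gives a barrier of 23.5 kcal/mol at B3LYP-D3(BJ)/def2-SVP in the gas phase, in electronic energy, above the complex of the two partners. Right beside it stands a barrier of 26.6 kcal/mol at ωB97M-V/def2-TZVP//B3LYP-D3(BJ)/def2-SVP in the gas phase, in electronic energy, above the complex of the two partners.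

Now stay with the same atoms. N3 still stands between N8 and N9, C5 still holds the oxygen ring, and C4 still holds the methyl group. What do you find for N8-C5 and N9-C4 at the next point worth a look? The point at 98% of the stretch of the path in which the bonds change has an electronic energy at B3LYP-D3(BJ)/def2-SVP in the gas phase of 37.7 kcal/mol below the complex of the two partners, with 1.45 Å for N8-C5 (bond order 1.12), 1.38 Å for N9-C4 (1.28). From the point at 98% of that stretch the energy has 21.1 kcal/mol yet to fall to the minimum at the product end of the path. For the step, the calculation arrives at a reaction energy of -58.8 kcal/mol at B3LYP-D3(BJ)/def2-SVP in the gas phase, in electronic energy, between the minima at the two ends of the path.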